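In `Clc1cccc(C[S:6][O:8][CH2:4][C:5]#[CH:1])c1>>Clc1cccc(C[S@:6]([CH:1]=[C:5]=[CH2:4])=[O:8])c1`, the sulfur atom S6 has two neighbours: the oxygen O8 and a methylene group that leads to a benzene ring with a chlorine atom in the meta position. O8 links S6 to the methylene carbon C4. C4 stands on the alkyne carbon C5, and C5 is triple-bonded to the terminal carbon C1, which bears one hydrogen. The reactant is a neutral molecule in which an open chain carries the chlorinated benzene ring, with divalent sulfur joined to oxygen by a single bond. The product is a neutral isomer of it, with sulfur doubly bonded to oxygen and joined to a chain of three carbons. In one step, the new bond C1-S6 forms and C4-O8 breaks. At the transition state, S6, O8, C4, C5 and C1 make up a ring of five atoms. C1-C5 drops to a double bond, C5-C4 rises to a double bond, and O8-S6 rises to a double bond. In the product, C5 is the middle carbon of an allene, C1 bears S6 and one hydrogen, C4 is a methylene end, and S6 is drawn as a stereocentre.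

As drawn, this reaction is a [2,3]-sigmatropic rearrangement of a propargylic sulfenate to an allenyl sulfoxide; a card (a summary in numbers, counted over reactions of one class) of that class is counted over 38 such reactions that we have computed ourselves; they all start from a prop-2-ynyl sulfenate whose sulfur stands on a CH2 group. Electronic energies throughout, at ωB97M-V/def2-TZVP//B3LYP-D3(BJ)/def2-SVP in the gas phase; barriers are measured from the minimum at the reactant end of the path. The barriers on the card centre on a median of 23.1 kcal/mol and, for eight of ten, stay between 22.3 kcal/mol and 24.0 kcal/mol. The card checks itself: one member is left out and estimated by the median of the rest, and so each in turn; the mean miss is 0.5 kcal/mol, and 100% of the members are met within two kcal/mol. Without this reaction in the count the card's median, its estimate, is 23.2 kcal/mol. For this reaction the calculation gives a barrier of 23.1 kcal/mol. This reaction's barrier falls inside the span of eight of ten of the card's barriers. By 0.1 kcal/mol the estimate is too high: a miss smaller than the card's mean error, 0.5 kcal/mol. At the saddle point, C1-S6 spans 2.27 Å to 2.37 Å over the card's middle eight tenths, is estimated at 2.31 Å and calculated at 2.35 Å; C4-O8 spans 1.83 Å to 1.94 Å over the card's middle eight tenths, is estimated at 1.87 Å and calculated at 1.86 Å.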